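Before trusting any barrier, look at what is drawn: `C[N:2](C)CCC(=O)Nc1n[nH]c2nnc(-c3ccccc3)cc12.[CH3:7][Br:5]>>c12[nH]nc(NC(CC[N+:2](C)(C)[CH3:7])=O)c2cc(nn1)-c1ccccc1.[Br-:5]`. N2 carries two methyl groups and a two-carbon chain leading to an amide, whose nitrogen sits on a fused pair of rings bearing a phenyl group. C7 carries three hydrogens and Br5. Which bonds must change? N2-C7 forms and C7-Br5 breaks; in the product N2 bears a formal positive charge and Br5 is bromide. What happens here is a displacement of halide from an alkyl halide by a tertiary amine.

What has to be known before a height means anything? Two things: which kind of energy is quoted, and from which zero it is counted. Values are gas-phase electronic energy, counted from the separated molecules, where nothing else is named. Both energies and geometries were taken from OrbMol v2, a neural network potential. In that setting, this step has a barrier that comes to 23.7 kcal/mol above the separate molecules, in electronic energy. One starting conformer underlies the barrier.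

Does that number survive a change in the kind of energy? To judge, the treatment of the soft vibrations has to be clear. The treatment of low modes after Grimme gives each vibration an entropy between that of a harmonic oscillator and that of a free rotor, closer to the rotor the softer the vibration, while zero-point energy and enthalpy stay harmonic. Free energy (298 K, 1 atm, low modes treated after Grimme) instead of electronic energy raises the barrier measured from the isolated molecules by 13.2 kcal/mol. The saddle point then has a barrier that comes to 36.9 kcal/mol above the separate molecules, in free energy.

And the zero: must it be the separated molecules? The two reactants offer a second one, and a sceptic asks how far apart the two lie. The electronic barrier is 2.3 kcal/mol higher from the complex of both partners than from the separated molecules. From that second zero this step has a barrier that comes to 26.0 kcal/mol above the two partners' complex, in electronic energy. What remains is the same second zero in the other kind of energy, and there the saddle point has a barrier that comes to 29.1 kcal/mol above the two partners' complex, in free energy. The potential was fitted to ωB97M-V/def2-TZVPD.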